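How far can one get with this step from the drawn structures alone, before any calculation has been done?

Let us start with a forecaster who had the structures, the bonds that change, the level and the medium in front of it. It had no number of the calculation at all: no energy, no length and no bond order. The step as drawn is `CC(=O)[N-:6]/[N+:5](C)=[N:8]/C1CC1.[CH:2]#[CH:9]>>CC(=O)[N:6]1[N:5](C)[N:8](C2CC2)[CH:2]=[CH:9]1`.

As drawn, from left to right, this step is a 1,3-dipolar cycloaddition of an azimine to an alkyne.

Partner A is `CC(=O)[N-:6]/[N+:5](C)=[N:8]/C1CC1`, which bears N5, N6 and N8, and partner B is `[CH:2]#[CH:9]`, which bears C2 and C9. Look at the chain of three nitrogens. N6 carries the acetyl group and a formal negative charge, N5 carries the methyl group and a formal positive charge, and N8 carries the cyclopropyl group. C2 and C9 are joined by a triple bond. Two bonds form, N8-C2 and N6-C9. The drawn product holds a five-membered ring.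

The forecaster reasoned that the acetyl group on N6 would draw the negative charge into the carbonyl. That should make the dipole less reactive and push the barrier up. The forecaster argued that partner B carried no polarizing group, so the orbital interaction should stay limited. From these two points the forecaster inferred a figure for the barrier. Turning to the two new bonds, the forecaster reasoned that any asymmetry should come from the dipole alone, since partner B was symmetric. N8 should keep more of its lone-pair character and act as the more nucleophilic end. The acyl-bearing N6 should trail, so N6-C9 was expected to be the longer of the two. The forecaster pictured a transition state standing central between reactants and product.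

Now we can turn to the calculation, beginning with the height of the climb. Unless something else is named, an energy here is an electronic energy at ωB97M-V/def2-TZVP on geometries from B3LYP-D3(BJ)/def2-SVP in the gas phase, and a barrier is counted from the separated molecules.

With the saddle point and the minima on both sides kept as optimised at B3LYP-D3(BJ)/def2-SVP, the barrier in electronic energy above the separated molecules in the gas phase comes to 7.8 kcal/mol at B3LYP-D3(BJ)/def2-SVP, 12.5 kcal/mol at B3LYP-D3(BJ)/def2-TZVP, 14.7 kcal/mol at M06-2X/def2-TZVP, 10.5 kcal/mol at PBE0-D3(BJ)/def2-TZVP and 13.9 kcal/mol at ωB97M-V/def2-TZVP. The blind forecast of 18.0 kcal/mol for the barrier in electronic energy above the separated molecules at ωB97M-V/def2-TZVP//B3LYP-D3(BJ)/def2-SVP in the gas phase lies 4.1 kcal/mol over the calculated value.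

For the step as a whole, the calculation arrives at a -65.2 kcal/mol reaction energy in electronic energy between the separate, relaxed molecules of the two sides at ωB97M-V/def2-TZVP//B3LYP-D3(BJ)/def2-SVP in the gas phase. What about the medium? Going from the gas phase to the SMD (solvation model based on density) continuum model of acetonitrile at B3LYP-D3(BJ)/def2-SVP, in electronic energy, raises the barrier, counted from the separated molecules, by 2.8 kcal/mol. For the other solvent, going from the gas phase to the SMD (solvation model based on density) continuum model of toluene at B3LYP-D3(BJ)/def2-SVP, in electronic energy, moves the barrier, counted from the separated molecules, by 0.9 kcal/mol, which counts as about the same.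

Next, what does each partner pay to reach the top of the climb? The electronic distortion energy of partner A at B3LYP-D3(BJ)/def2-SVP in the gas phase, 7.9 kcal/mol, and that of partner B, 8.4 kcal/mol, are about the same. Opposite those costs stands an electronic interaction energy of -8.6 kcal/mol between the two distorted partners at the transition state at B3LYP-D3(BJ)/def2-SVP in the gas phase. For the frontier orbitals, the gap from the HOMO of partner A to the LUMO of partner B at B3LYP-D3(BJ)/def2-SVP, 7.1 eV, is larger than the gap from the HOMO of partner B to the LUMO of partner A at B3LYP-D3(BJ)/def2-SVP, 6.0 eV.

Now let us measure the new bonds, one at a time. The optimised structure shows an N8-C2 distance of 2.14 Å at the transition state. The forecast of 2.16 Å for N8-C2 is 0.02 Å longer than the calculated value and counts as a hit.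

The second new bond appears as an N6-C9 distance of 2.14 Å. The forecast of 2.28 Å for N6-C9 is 0.14 Å longer than the calculated value and counts as a hit.

For scale, the ring closes with an N8-C2 distance of 1.40 Å at the product end of the path and an N6-C9 distance of 1.42 Å.

That leaves the look of the transition state, so we need a measure of bonding. The charges are IAO charges and the bond orders are of Wiberg's kind, in the IAO basis, at B3LYP-D3(BJ)/def2-SVP. The path runs in one stage. Its saddle point carries N8-C2 with a bond order of 0.33 at the transition state and N6-C9 with a bond order of 0.32. The neighbouring bonds on the list stand as N8-N5 with a bond order of 1.35 and C2-C9 with a bond order of 2.54. The two forming bonds have made 29% of their change in bond order on average. The blind forecast that the transition state would be central does not hold: this is an early transition state.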